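The first look goes to the structures: `C1CN(c2n[c:2](cc(n2)-c2cocc2)[Cl:5])CCN1C.c1ccn[n-:1]1>>c1ccn[n:1]1-[c:2]1cc(nc(N2CCN(CC2)C)n1)-c1cocc1.[Cl-:5]`. The forecaster's first thought was that C2 should be activated by the ring nitrogens. It reasoned that negative charge in the ring could sit on both of them. The step is an attack of an anion at an aromatic carbon that bears a halogen.

How good an electrophile is this ring, and how good are the partners? The forecaster expected the piperazinyl group to donate strongly into the ring. It reasoned that this would make the ring a poorer electrophile. The pyrazolide should be a moderate nucleophile, and chloride should be a good leaving group.

What must be paid to reach the top? The forecaster reasoned that in the gas phase the two partners would be held by contacts between the anion and hydrogens. It thought that this stabilisation would be partly given up to reach C2. It also reasoned that the anion's charge would have to flow into a deactivated ring. The forecaster concluded that the bare anion in the gas phase should keep the barrier down against these costs.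

What should the transition state look like? The forecaster pictured C2 pyramidalised with both partners partly bonded. It expected the forming C2-N1 bond to be advanced but clearly longer than in the product. It expected the breaking C2-Cl5 bond to be stretched only modestly, since the carbon should be nearly tetrahedral and chloride should have only begun to depart.

Now the calculation. The origin of energies and geometries is OrbMol v2, which is a neural network potential. For the numbers below, numbers mean gas-phase electronic energy, measured from the complex of both partners.

How high is the climb? This step has a barrier of 9.1 kcal/mol. The blind guess of 13.0 kcal/mol for the barrier turned out 3.9 kcal/mol too high. The step as a whole comes to a -39.7 kcal/mol reaction energy, between the path's two minima, the products staying together as one complex. The barrier starts from a single conformer and arrangement of the partners, and a lower one is not ruled out.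

The bond being made is the next question. GFN2-xTB supplied charges and Wiberg bond orders. The calculation yields C2-N1 measuring 1.40 Å at the path's end. Beside it stand a bond order of 0.32 for C2-N1 in the transition structure and a C2-N1 distance of 2.07 Å at the saddle. The guess of 1.90 Å for C2-N1 ended up 0.17 Å too short.

That leaves the bond being lost. The optimised structure has C2-Cl5 of length 1.75 Å in the path's first minimum. Next to that figure come a bond order of 0.90 for C2-Cl5 at the saddle and a C2-Cl5 distance of 1.78 Å in the transition state. The guess of 2.05 Å for C2-Cl5 was 0.27 Å too long. The potential stands in for ωB97M-V in def2-TZVPD. The energy of the saddle point was lowered by three tenths of a kcal/mol, to match DFT on related steps.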